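Let's begin at the reactant end of the path, before any bond has started to change. What do you have in front of you? You have this reaction, read from left to right: `COc1ccc([C:8](=[O:5])[Si:4](C)(C)C)cc1>>COc1ccc([C:8][O:5][Si:4](C)(C)C)cc1`. As drawn, from left to right, this step is a 1,2-shift of silicon from carbon to oxygen in an acylsilane.

Now take the left-hand molecule apart, atom by atom. Where is the reacting centre? It is C8, the carbonyl carbon. C8 has three neighbours: O5, joined to it by a double bond; Si4, joined by a single bond; and a carbon of a benzene ring. Look across that ring to the carbon para to C8 and you find a methoxy group. The ring stays on C8 from end to end, and the methoxy group stays para to it. What does Si4 carry? Three methyl groups, which stay on it throughout, and Si4 has four neighbours at either end of the step. O5 has one neighbour on the left, and that neighbour is C8.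

Now the right-hand side. What has become of those atoms? O5 has two neighbours, C8 and Si4, and the chain runs from the ring through C8 and O5 to the trimethylsilyl group. C8 has two neighbours as well, the ring carbon and O5. No formal charge is drawn on any atom on either side.

Which bonds change? Take them one at a time. Si4-O5 forms, a new bond that is absent on the left. Si4-C8 breaks. C8-O5 drops to a single bond. That makes one bond formed, one bond broken, and one that stays between the same two atoms with a change of order. Does anything else change? Nothing does: the bond from C8 to the ring and the three bonds from Si4 to its methyl groups are the same in both drawings. The silicon atom, with its three methyl groups, has moved from C8 to O5, its neighbour, and C8 is left with its ring and O5. Keep the two bonds at silicon in view, Si4-O5 and Si4-C8. How far have they come at the saddle point?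

Counted from the minimum at the reactant end of the path, the energies are electronic, at B3LYP-D3(BJ)/def2-SVP in the gas phase; how far a bond has come is measured by the share made of its change in Wiberg bond order from end to end of the path. The barrier comes to 34.1 kcal/mol, the reaction energy to +27.6 kcal/mol. The saddle point in numbers: Si4-O5 1.86 Å (bond order 0.42) and Si4-C8 2.03 Å (bond order 0.49). 51%: so far, on the mean, the two forming and breaking bonds have come at the saddle point; over 50 steps of the class, computed alike, the median is 56%, and the middle eight tenths run from 50% to 62%: this step lies at the lower edge of that span, within a point of its end. Cut in two at their median reaction energy, +32.5 kcal/mol, these steps part so: the less uphill half has its saddle points at a median of 51%, the other half at 58%: in this class the bonds have come less far at the saddle points of the less uphill steps; this step is of the less uphill half. Beside two other classes computed alike, from the most downhill on, each with its median reaction energy and the median of how far the bonds have come at its saddle points: 97 steps of the kind a gas-phase shift of a hydrogen from oxygen to silicon within the Lewis adduct of a silylene with a single water or alcohol molecule, the second half of the insertion into the O-H bond: -55.3 kcal/mol, 60%; 617 steps of the kind a hetero-Diels-Alder reaction of a diene with a heterodienophile: -15.4 kcal/mol, 43%; this step's own class, 50 steps: +32.5 kcal/mol, 56%. Eight of ten or more of the steps of this step's class keep within 6 points of its median; allow for as much on a next step of the class; less far the less uphill that next step is.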